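Question: how high is the barrier, and what does the transition state look like, when the oxygen anion of `CC(C)[O-:5]` takes a methyl group from the sulfonium cation `C[S+:4](C)[CH3:2]` to give `COC(C)C` and `CSC`?

The forecaster thought at once of a bimolecular substitution at a methyl carbon. It pictured the oxygen coming in opposite the sulfur and the carbon passing through a five-coordinate arrangement in a single passage. The forecaster judged the departing sulfide to be an excellent leaving group, since the cationic sulfur would be relieved of its charge. The forecaster judged the alkoxide to be a hard and strongly basic nucleophile. It reasoned that an anion meeting a cation, with a weak bond to sulfur exchanged for a strong bond to oxygen, should release a great deal of energy. The forecaster assumed that the polar continuum would screen the attraction between the ions. From the good leaving group, the strong nucleophile and the cancelling of charge it expected a low barrier for a substitution. The forecaster argued that such a strongly energy-releasing step should have its transition state early on the path. It therefore expected the bond to sulfur to be only moderately stretched and the new bond to oxygen to be still long.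

Now the calculation. As drawn, O5-C2 forms and C2-S4 breaks, and nothing else in either molecule is rebonded. For the naming, partner A is `CC(C)[O-:5]`, which bears O5, and partner B is `C[S+:4](C)[CH3:2]`, which bears C2 and S4.

The geometry comes first. The optimised path starts with a C2-S4 distance of 1.81 Å at the reactant end of the path and arrives at an O5-C2 distance of 1.42 Å at the product end of the path. Between these ends, the saddle point has an O5-C2 distance of 2.17 Å at the transition state. On this distance, the forecast of 2.05 Å for O5-C2 is 0.12 Å shorter than the calculated value and counts as a hit. The bond to the leaving group appears there as a C2-S4 distance of 2.16 Å. The forecast of 2.25 Å for C2-S4 is 0.09 Å longer than the calculated value and counts as a hit.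

Next comes the question of what it costs to reach this geometry. A word on conventions is needed here: the level is ωB97M-V/def2-TZVP//B3LYP-D3(BJ)/ma-def2-SVP (with p functions on hydrogen) in a conductor-like polarizable continuum model of acetonitrile and the energies are given in electronic energy, unless something else is named; a barrier is counted from the separated molecules; the geometries were optimised in that medium too. Splitting the climb into its parts, the calculation finds 0.3 kcal/mol of electronic energy to distort partner A into its transition-state shape at B3LYP-D3(BJ)/ma-def2-SVP (with p functions on hydrogen) in a conductor-like polarizable continuum model of acetonitrile. The methyl donor requires 16.6 kcal/mol of electronic energy to distort partner B into its transition-state shape at B3LYP-D3(BJ)/ma-def2-SVP (with p functions on hydrogen) in a conductor-like polarizable continuum model of acetonitrile. Set against these costs is an electronic interaction energy of -10.1 kcal/mol between the two distorted partners at the transition state at B3LYP-D3(BJ)/ma-def2-SVP (with p functions on hydrogen) in a conductor-like polarizable continuum model of acetonitrile. Between the two sides of the equation there is a -43.8 kcal/mol reaction energy in electronic energy between the separate, relaxed molecules of the two sides at ωB97M-V/def2-TZVP//B3LYP-D3(BJ)/ma-def2-SVP (with p functions on hydrogen) in a conductor-like polarizable continuum model of acetonitrile. Across the functionals tried, the barrier in electronic energy above the separated molecules in a conductor-like polarizable continuum model of acetonitrile, always with the saddle point and the minima on both sides as optimised at B3LYP-D3(BJ)/ma-def2-SVP (with p functions on hydrogen), comes to 6.7 kcal/mol at B3LYP-D3(BJ)/ma-def2-SVP (with p functions on hydrogen), 9.2 kcal/mol at M06-2X/def2-TZVP, 7.3 kcal/mol at PBE0-D3(BJ)/def2-TZVP, 9.5 kcal/mol at ωB97X-D/def2-TZVP and 9.2 kcal/mol at ωB97M-V/def2-TZVP. Regarding the height of the climb, the blind forecast of 12.0 kcal/mol for the barrier in electronic energy above the separated molecules at ωB97M-V/def2-TZVP//B3LYP-D3(BJ)/ma-def2-SVP (with p functions on hydrogen) in a conductor-like polarizable continuum model of acetonitrile lies 2.8 kcal/mol over the calculated value.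

What remains is how far the bonding has changed at the saddle point. For the terms, by bond order is meant the Wiberg bond order in the IAO basis, by charge the IAO charge, at B3LYP-D3(BJ)/ma-def2-SVP (with p functions on hydrogen). The computed structure shows O5-C2 with a bond order of 0.31 at the transition state and C2-S4 with a bond order of 0.60. Expressed as progress, O5-C2 has covered 29% of the way to its product bond order, and C2-S4 has covered 39% of the way to its product bond order. In the mean, on average the two forming and breaking bonds stand at 34% of their change in bond order. As to where the saddle point lies on the path, the blind forecast that the transition state would be early holds: this is an early transition state.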